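At first sight of the two structures the forecaster reasoned that a trimethylsilyl group would walk around a cyclopentadiene ring in a sigmatropic shift, with the double bonds of the ring moving along one position. Before we go on, read the drawing with me. The reactant is `C[Si:3](C)(C)[C@H:1]1[CH:4]=[CH:2][CH:5]=[C:8]1c1ccco1` and the product is `C[Si:3](C)(C)[C@@H:4]1[CH:1]=[C:8](c2ccco2)[CH:5]=[CH:2]1`. The cyclopentadiene ring has five carbon atoms, and a furyl group is attached to it. C1 is the saturated ring carbon: it bears silicon and a hydrogen, and its ring neighbours are C4 and C8. The drawn double bonds of the reactant are C4-C2 and C5-C8. The furyl group stands on C8 in both structures, and silicon keeps its three methyl groups throughout.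

What has to change? One bond forms, Si3-C4, and one breaks, Si3-C1. In the ring, C1-C8 rises to a double bond and C2-C5 rises to a double bond. C4-C2 drops to a single bond, and C5-C8 drops to a single bond. Silicon therefore moves from one ring carbon to its neighbour, and you can now ask the three questions the forecaster faced: how high is the barrier, how long are the two silicon contacts at the saddle point, and where along the path does that saddle point lie?

Take the barrier. The forecaster expected silyl migration to be among the easiest sigmatropic shifts of a cyclopentadiene. Silicon should be large and polarizable, and its bond to carbon should be long and soft. The forecaster reasoned that empty low-lying orbitals on silicon would let the atom bridge two ring carbons comfortably. From this the forecaster judged how high the barrier should be.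

And the geometry? The forecaster pictured silicon poised roughly symmetrically above the C1-C4 edge. Both contacts should be stretched beyond a normal single bond and should still be clearly bonding. The breaking Si3-C1 contact should be a touch shorter than the forming Si3-C4 contact. The forecaster concluded that the transition state would be central.

Now let us open the calculation. For everything that comes next, energies are given in electronic energy at PBE0-D3(BJ)/def2-TZVP//B3LYP-D3(BJ)/def2-SVP in the gas phase, unless something else is named, and a barrier is counted from the minimum at the reactant end of the path. How high is the climb? The calculation gives a 12.7 kcal/mol barrier in electronic energy above the minimum at the reactant end of the path at PBE0-D3(BJ)/def2-TZVP//B3LYP-D3(BJ)/def2-SVP in the gas phase. The blind forecast of 15.0 kcal/mol for the barrier in electronic energy above the minimum at the reactant end of the path at PBE0-D3(BJ)/def2-TZVP//B3LYP-D3(BJ)/def2-SVP in the gas phase came out 2.3 kcal/mol too high. And how do the two ends of the path compare? Between them lies a reaction energy of 1.0 kcal/mol in electronic energy between the minima at the two ends of the path at PBE0-D3(BJ)/def2-TZVP//B3LYP-D3(BJ)/def2-SVP in the gas phase.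

Next, look at the contact that silicon gives up. The optimised reactant has Si3-C1 measuring 1.95 Å at the reactant end of the path. Along the path comes Si3-C1 measuring 2.21 Å at the transition state. The forecast of 2.22 Å for Si3-C1 came out 0.01 Å too long, which counts as a hit. What of the contact that silicon takes up? The computed saddle point has Si3-C4 measuring 2.20 Å. The forecast of 2.28 Å for Si3-C4 came out 0.08 Å too long, which counts as a hit. The path closes with Si3-C4 measuring 1.94 Å at the product end of the path.

What motion carries silicon across? The saddle point has a single imaginary frequency of 286i cm-1. Of the stretching of the two forming and breaking bonds in the imaginary mode, Si3-C4 makes up 52%. Of the stretching of the two forming and breaking bonds in the imaginary mode, Si3-C1 makes up 48%.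

Two more kinds of number remain, and they need a definition: the charges are IAO charges and the bond orders are of Wiberg's kind, in the IAO basis, at B3LYP-D3(BJ)/def2-SVP. Start with the charges, each beside its reactant value. Silicon carries 1.12 e on Si3 at the reactant end of the path, and then 1.14 e on Si3 at the transition state. For C1 you have -0.36 e on C1 at the reactant end of the path, and then -0.24 e on C1 at the transition state. For C4 you have -0.16 e on C4 at the reactant end of the path, and then -0.24 e on C4 at the transition state.

What do the bonds of the ring look like at the top of the climb? The calculation finds a bond order of 1.31 for C1-C8 and a bond order of 1.48 for C2-C5. The other pair of ring bonds has a bond order of 1.32 for C4-C2 and a bond order of 1.35 for C5-C8. Silicon's two contacts show a bond order of 0.39 for Si3-C4 and a bond order of 0.36 for Si3-C1.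

That leaves the last question, where the saddle point lies along the path. Si3-C4 stands at 50% of its change in bond order, and Si3-C1 stands at 53% of its change in bond order. The two forming and breaking bonds have made 52% of their change in bond order on average. The blind forecast that the transition state would be central holds: the saddle point is central.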